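The bonds to be made and broken can be read from `C/[N:4]=[CH:7]/[O:1][C:5](=O)c1ccncc1>>C[N:4]([CH:7]=[O:1])[C:5](=O)c1ccncc1`: N4-C5 forms and O1-C5 breaks. As drawn, from left to right, this step is a Mumm rearrangement. On the left, C5 is the carbon of an acyl group, attached through O1 to C7, and C7 is joined to N4 by a double bond. On the right stands an imide, in which N4 is bonded to the two carbonyl carbons C5 and C7. The new bond N4-C5 joins the nitrogen to the acyl carbon, and O1-C5, the bond lost, is the link between that carbon and the oxygen. O1 and N4 are both bonded to C7 on each side of the arrow, so the acyl carbon exchanges one neighbour of C7 for the other. C7-O1 rises to a double bond, and O1 becomes the oxygen of a formyl group. C7-N4 drops to a single bond. In the reactant, that double bond is drawn with the methyl group on N4 and O1 trans to each other. N4 carries the methyl group on both sides, and C7 carries one hydrogen. C5 carries its carbonyl oxygen and a pyridine ring, attached at the ring carbon para to the ring nitrogen. Neither side carries a formal charge. The class is one in which one molecule becomes another; for both reaction energies the reactant side's energy is taken off the product side's: a difference between the reactant and the product, each at its lowest located minimum; the geometries, the harmonic frequencies and the energies all come from one level, B3LYP-D3(BJ)/def2-SVP in the gas phase. This step's reaction energy: -19.5 kcal/mol in electronic energy, -18.6 kcal/mol with zero-point energy; the correction is +0.9 kcal/mol. The correction is a change in zero-point energy, the energy that every vibration keeps even at absolute zero: as many molecules leave as entered, and what changes is how stiff the vibrations are. Class aside, over 14,077 computed steps in which one molecule becomes another, none larger than 26 non-hydrogen atoms, 0.0 kcal/mol is the median correction, and from -0.9 kcal/mol to +1.8 kcal/mol lie four in five; a step of an unknown class can go by its electronic reaction energy alone, give or take 1.8 kcal/mol. Counting this class alone, 147 steps give a median correction of +0.9 kcal/mol, four in five between +0.4 kcal/mol and +1.1 kcal/mol; the step told here stands inside that range. To estimate the reaction energy with zero-point energy of a further step of this class, add 0.9 kcal/mol to its electronic reaction energy and allow 0.5 kcal/mol, that range's farthest reach from its median; the margins told here describe the correction's spread, not the reaction energy's accuracy. This step by the coarser rule: -19.5 kcal/mol unchanged, against -18.6 kcal/mol from the calculation, a gap of 0.9 kcal/mol, inside that rule's margin of 1.8 kcal/mol. With the class's median, -19.5 kcal/mol plus 0.9 kcal/mol, the estimate for this step, -18.6 kcal/mol, meets the computed value to the tenth; of the two the class's rule lands nearer.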